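`O=C1CC[N+:1](=[CH2:9])[N-:5]1.CC(=O)N[C:6](C)=[CH2:8]`

Same in both reactions: the five-membered ring partner `O=C1CC[N+:1](=[CH2:9])[N-:5]1`, with N1 carrying the formal plus charge and the exocyclic methylene C9, and N5, next to the carbonyl carbon, carrying the formal minus charge. Same too: the other partner is an alkene with a methylene end, C8, and a substituted end, C6, and C6 carries a methyl group in both. The acetamido case as drawn: `O=C1CC[N+:1](=[CH2:9])[N-:5]1.CC(=O)N[C:6](C)=[CH2:8]>>CC(=O)N[C@:6]1(C)[N:5]2C(=O)CC[N:1]2[CH2:9][CH2:8]1`. Two bonds form, C9-C8 and N5-C6, so a new five-membered ring closes through N1 and N5. C9-N1 drops to a single bond, and C8-C6 does too.

The one change is the second group on C6: acetamido in `C=C(C)NC(C)=O`, attached through its nitrogen, and ethyl in `C=C(C)CC`, attached through carbon. It sits directly on an atom that gains a bond. Open questions: what does the swap do to the barrier, which new bond differs at the transition state, and where does each step end?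

Conventions for these notes: the setting, unless another is named: electronic energy, ωB97M-V/def2-TZVP//B3LYP-D3(BJ)/def2-SVP, the gas phase, with a barrier measured from the complex of the two partners. Each member's transition state is the endo one; the exo paths are not compared here. Endo and exo go by the alkene's methyl group here, and not by the group that is varied. Energy comes before geometry here, and in the calculation, going from the ethyl member to the acetamido member raises the barrier in electronic energy above the complex of the two partners at ωB97M-V/def2-TZVP//B3LYP-D3(BJ)/def2-SVP in the gas phase by 2.9 kcal/mol, from 16.1 kcal/mol to 19.0 kcal/mol.

For all the talk of bond change, by bond order is meant the Wiberg bond order in the IAO basis, at B3LYP-D3(BJ)/def2-SVP. Start with N5-C6, the bond that ends on the carbon carrying the group. How long is it at each saddle point? N5-C6 at the transition state of the acetamido member, 2.49 Å, is longer than that bond at the transition state of the ethyl member, 2.41 Å. How far has it come? In the calculation, N5-C6 has made 23% of its change in bond order at the transition state of the ethyl member, and N5-C6 has made 18% of its change in bond order at the transition state of the acetamido member.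

Then C9-C8, out at the methylene end. C9-C8 at the transition state of the ethyl member, 2.12 Å, is longer than that bond at the transition state of the acetamido member, 2.08 Å. Its progress in bond order comes next: the share of its change in bond order that C9-C8 has made at the transition state of the ethyl member, 42%, and that at the transition state of the acetamido member, 45%, are about the same.

Inside each member, which of the two new bonds has come further? At the transition state of the ethyl member, C9-C8 is further along than N5-C6, and at the transition state of the acetamido member, N5-C6 is less advanced than C9-C8. Placed on the whole path, the transition state is early in both members.

Where does the step end? The reaction energy in electronic energy between the minima at the two ends of the path at ωB97M-V/def2-TZVP//B3LYP-D3(BJ)/def2-SVP in the gas phase for the ethyl member, -39.2 kcal/mol, is lower than that for the acetamido member, -28.3 kcal/mol.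

Back to the barrier and the N5-C6 distance at the transition state: do they go together in this pair?

In this pair the lower barrier in electronic energy above the complex of the two partners at ωB97M-V/def2-TZVP//B3LYP-D3(BJ)/def2-SVP in the gas phase goes with the shorter N5-C6 distance at the transition state.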